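Given `COC(=O)c1ccc([C@@H:9]2[CH:2]=[CH:7][CH2:6][S@@:1](=O)[O:4]2)cc1>>COC(=O)c1ccc(/[CH:9]=[CH:2]/[CH:7]=[CH2:6])cc1.O=[S:1]=[O:4]`, which bonds change, what stands at the reacting atoms, and what does the barrier of this step come to?

C6-S1 and C9-O4 have to break, while C6-C7, C2-C9 and O4-S1 rise to double bonds and C7-C2 drops to a single bond. As drawn, from left to right, this step is a retro-hetero-Diels-Alder loss of sulfur dioxide from a sultine to a diene.

The reactant `COC(=O)c1ccc([C@@H:9]2[CH:2]=[CH:7][CH2:6][S@@:1](=O)[O:4]2)cc1` is a six-membered ring, and read round the ring its atoms are C9, C2, C7, C6, S1 and O4. S1 is bonded to C6 and to the ring oxygen O4, and it also carries an unlabelled oxygen outside the ring, drawn with a double bond; that bond is absent from the list of changes. C9 bears one hydrogen, O4, C2 and a benzene ring, and that benzene ring carries a methyl ester group para to C9. C2 and C7 each bear one hydrogen and share the one carbon-carbon double bond of the ring. C6 is a methylene group between C7 and S1. C9 and S1 are both drawn as stereocentres.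

Two molecules leave this step. S1 departs with its two oxygens as sulfur dioxide, `O=S=O`. The carbon chain opens into the diene `[CH2:6]=[CH:7]/[CH:2]=[CH:9]/c1ccc(C(=O)OC)cc1`, whose new double bonds are C2-C9, drawn trans, and C6-C7. C6 is now a terminal methylene group, and C9 keeps its hydrogen and the benzene ring with its ester group. At the saddle point the reacting atoms form a ring of six atoms, and the shape of that transition state is exo.

On geometries from B3LYP-D3(BJ)/def2-SVP throughout: electronic energies in the gas phase, with barriers from the reactant at its lowest located minimum. 15.7 kcal/mol at B3LYP-D3(BJ)/def2-SVP, 10.7 kcal/mol at B3LYP-D3(BJ)/def2-TZVP: this step's barrier moves by -5.0 kcal/mol between the two. In its class, 82 steps computed alike, the same change comes to -4.6 kcal/mol in the median and to between -5.3 kcal/mol and -3.2 kcal/mol in eight of ten: this step lies inside that span. For a next step of this class computed alike: add the class's median to the barrier at B3LYP-D3(BJ)/def2-SVP and allow for 1.4 kcal/mol: in eight of ten or more of these steps the sum lay that near the barrier at B3LYP-D3(BJ)/def2-TZVP. For this step too the sum came within the allowance: 11.1 kcal/mol, 0.4 kcal/mol from its barrier at B3LYP-D3(BJ)/def2-TZVP; without the median added the miss is 5.0 kcal/mol; this step is itself among the 82 steps counted. This step's barrier is better taken from ωB97M-V/def2-TZVP, which on the same geometries gives 21.3 kcal/mol.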